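`Cc1ccc(NC[C:2](Cn2cc([N+](=O)[O-])nc2C)=[O:3])cc1.[IrH+:7]<-1<-2<-3<-4<-5([N:6](CC[NH2:1]5)S(=O)(c5ccc(C)cc5)=O)<-[cH]5[cH]1[cH]4[cH-]2[cH]53`

The nitroimidazole ring and the tolylamino group of the substrate are the same on both sides of this step, each held by a methylene group on C2, and the sulfonyl group on N6 keeps its tolyl ring. Here is the step, with a ketone and an iridium hydride going in and a secondary alcohol and an iridium amide coming out: `Cc1ccc(NC[C:2](Cn2cc([N+](=O)[O-])nc2C)=[O:3])cc1.[IrH+:7]<-1<-2<-3<-4<-5([N:6](CC[NH2:1]5)S(=O)(c5ccc(C)cc5)=O)<-[cH]5[cH]1[cH]4[cH-]2[cH]53>>Cc1ccc(NC[C@@H:2](Cn2cc([N+](=O)[O-])nc2C)[OH:3])cc1.[Ir+:7]<-1<-2<-3<-45([N:6](CC[NH:1]5)S(c5ccc(cc5)C)(=O)=O)<-[cH-]5[cH]4[cH]1[cH]2[cH]35`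

What happens here is a transfer of two hydrogens, one from iridium and one from nitrogen, to a carbonyl group. At the start Ir7 carries cyclopentadienyl and a tosylated ethylenediamine. A neural network potential named OrbMol v2 provided both energies and geometries. On the metal sits H7, on N1 sits H1, and the carbonyl C2-O3 belongs to the substrate. As drawn, C2-H7 and O3-H1 form, and Ir7-H7 and N1-H1 break. On the alcohol side, C2 carries the former H7, O3 and its methylene groups, and the drawing gives this stereocentre a defined sense. The whole is neutral, as the charges drawn on the metal and on its ring cancel. The two drawn molecules lie together as a single complex at the start and at the end.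

The drawing leaves the timing open. Does the hydride reach C2 before H1 leaves N1, or do they travel together? How straight are the paths of the hydrogens? Does the carbonyl already look like an alcohol carbon halfway along? What happens to the hold of iridium on its nitrogens? And what does the whole passage cost?

Take the hydride first. At the start Ir7-H7 is 1.60 Å, at the transition state 2.00 Å, and C2-H7 runs from 1.21 Å at the transition state to 1.10 Å at the end. The hydride still bridges metal and carbon at the transition state, nearer to carbon, while the proton is on the move. Now the hydrogen on nitrogen. At the start N1-H1 is 1.02 Å, at the transition state 1.15 Å. The saddle-point length of O3-H1 is left out, as the method fixes it less well, and O3-H1 is 0.97 Å at the end. The angle Ir7-H7-C2 measures 153° at the saddle, and at the saddle point the angle N1-H1-O3 comes to 165°. On the substrate, O3-C2 runs from 1.21 Å at the start to 1.33 Å at the saddle and to 1.42 Å at the end. On the metal, Ir7-N1 runs from 2.15 Å at the start to 2.09 Å at the transition state and to 1.96 Å at the end, and Ir7-N6 stands at 2.05 Å in the transition state, against 2.09 Å at the start and 2.01 Å at the end.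

That leaves the cost. OrbMol v2 approximates ωB97M-V/def2-TZVPD, and a small network taught at this level on like steps corrected the electronic energies. The electronic energies hold no zero-point energy, and a hydrogen moves in this step. The measure is gas-phase electronic energy, from the starting form. The forward passage has an 18.4 kcal/mol barrier. The start is one located arrangement of the partners, in one conformer, which need not be the lowest. The alcohol complex faces a return barrier of 14.6 kcal/mol, and the end lies 3.8 kcal/mol above the start. Only this step of the cycle was computed.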